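`COC(=O)[C:3]1=[C:9](C2OCCO2)[CH2:4][S:8](=O)(=O)[CH2:2]1`

The bonds that have to be made and broken run between the labelled atoms C2, C3, C4, C9 and S8: `COC(=O)[C:3]1=[C:9](C2OCCO2)[CH2:4][S:8](=O)(=O)[CH2:2]1>>COC(=O)[C:3]([C:9](C1OCCO1)=[CH2:4])=[CH2:2].O=[S:8]=O`. The step drawn here, read from left to right, is a cheletropic loss of sulfur dioxide from a 3-sulfolene to a diene.

The reactant is a five-membered cyclic sulfone with one carbon-carbon double bond in its ring. The sulfur atom S8 carries two oxygen atoms, each joined to it by a double bond, and it is the ring atom between the methylene carbons C2 and C4. The ring double bond joins C3 and C9, and neither of these two carbons bears a hydrogen atom. C3 carries a methyl ester group, attached through its carbonyl carbon. C9 carries a dioxolane ring, attached through the ring carbon that stands between that ring's two oxygen atoms. C2 is thus bonded to the ester-bearing carbon, and C4 to the dioxolane-bearing carbon. The product side holds two molecules. One is a butadiene with the carbon chain C2, C3, C9, C4, in which C2 and C4 are the two methylene ends. The other is sulfur dioxide, in which S8 has no bond to carbon. C4-S8 breaks, and C2-S8 breaks in the same step. C4-C9 rises to a double bond, C3-C2 rises to a double bond, and C9-C3 drops to a single bond. No two atoms that are unbonded on the reactant side are bonded on the product side.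

Energies, geometries and harmonic frequencies alike come from B3LYP-D3(BJ)/def2-SVP, gas phase; in this class one molecule becomes two; each reaction energy is the difference between the separate, relaxed molecules of the two sides: what the product side has, less what the reactant side has. This step's reaction energy: 10.6 kcal/mol in electronic energy, 6.9 kcal/mol with zero-point energy; the correction is -3.7 kcal/mol. Zero-point energy is what vibrations hold even at absolute zero; two molecules made from one have fewer vibrations together than the one had. Across all classes, over 8,144 computed steps in which one molecule becomes two (none larger than 24 non-hydrogen atoms), the corrections have their median at -3.8 kcal/mol; -5.0 kcal/mol to -2.4 kcal/mol holds four in five; for any such step of a class not counted here: take 3.8 kcal/mol off its electronic reaction energy; margin 1.4 kcal/mol. Counting this class alone, 493 steps give a median correction of -3.5 kcal/mol, four in five between -3.8 kcal/mol and -3.2 kcal/mol; this step's own correction lies inside that range. The class's rule gives a further step's reaction energy with zero-point energy as its electronic reaction energy less 3.5 kcal/mol, give or take 0.3 kcal/mol (how far that range reaches from its median); neither margin says how accurate a reaction energy is at this level: each measures the spread of the correction. This step by the coarser rule: 6.8 kcal/mol, against 6.9 kcal/mol from the calculation, a gap of 0.1 kcal/mol, inside that rule's margin of 1.4 kcal/mol. The class's rule on this step: 10.6 kcal/mol less 3.5 kcal/mol gives 7.1 kcal/mol, 0.2 kcal/mol from the computed 6.9 kcal/mol, inside the class's margin of 0.3 kcal/mol; of the two the rule by the count of molecules lands nearer. On the same geometries the more reliable ωB97M-V/def2-TZVP gives this step an electronic reaction energy of +18.0 kcal/mol.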